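In `C[C:6](=[C:2]=O)[CH:7](C)N>>C[CH:6]1[C:2](=O)[C:7]1(C)N`, the bonds to be made are C6-H7 and C7-C2, and the bond to be broken is C7-H7. A carbon-carbon bond forms, a carbon-hydrogen bond forms, a carbon-hydrogen bond breaks and a carbon-carbon double bond becomes a single bond: this pattern the step shares with the other members of its class, steps that start from one molecule, all from a public data set, all recomputed at one level. For the class it counts which bonds change and which of them share an atom, nothing else in the molecule; no member has more than 9 non-hydrogen atoms. The reactant is a ketene: C2 carries a double bond to its oxygen and a double bond to C6, and it has no other neighbour. C6 bears a methyl group and no hydrogen, and a single bond joins it to C7. C7 is a saturated carbon whose four substituents are C6, a methyl group, an amino group and H7, the one hydrogen on that carbon. The three carbons that react make up the chain C2, C6, C7, and the ends of that chain, C2 and C7, share no bond in the reactant. C6-C2 drops to a single bond, the one bond in this step that changes its order and is neither made nor broken. At the saddle point the reacting atoms C6, C2, C7 and H7 form a ring of four atoms. The product is a cyclopropanone with a new three-membered ring of C6, C2 and C7: C2 is the carbonyl carbon of that ring, C6 bears the former H7 and its methyl group, and C7 bears its methyl and amino groups and no hydrogen. In this class one molecule passes through the saddle point; its barriers here are measured from the minimum at the reactant end of the path, at B3LYP-D3(BJ)/def2-SVP, gas phase, on that level's own geometries and harmonic frequencies. A barrier with zero-point energy is the electronic barrier plus the change in the energy that vibrations retain at absolute zero. This step's barrier: 65.9 kcal/mol in electronic energy, 62.9 kcal/mol with zero-point energy; the correction is -3.0 kcal/mol. Among 53 steps of this class the correction runs from -4.1 kcal/mol to -2.7 kcal/mol in four cases of five, with -3.5 kcal/mol as its median; the step told here lies inside that range. For a further step of the class: its electronic barrier less 3.5 kcal/mol, margin 0.8 kcal/mol: enough in at least four of five counted steps. The rule's answer for this step is 62.4 kcal/mol, the calculated barrier 62.9 kcal/mol; they part by 0.5 kcal/mol: inside the margin.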